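Question: for the rearrangement `CS[C:6]([CH2:8][O:1][CH:5]=[CH2:4])=[CH2:3]>>CS[C:6](=[CH2:8])[CH2:3][CH2:4][CH:5]=[O:1]`, what does "the barrier" mean, and which values can one saddle point carry?

Start with the structures as drawn. In `CS[C:6]([CH2:8][O:1][CH:5]=[CH2:4])=[CH2:3]` the oxygen O1 links a vinyl group, C5 and C4, to the methylene C8. C8 sits on C6, which bears a methylthio group and is doubly bonded to the terminal methylene C3. The two chain ends are C4 and C3. To reach `CS[C:6](=[CH2:8])[CH2:3][CH2:4][CH:5]=[O:1]`, C4-C3 forms and O1-C8 breaks. C5-O1 rises to a double bond, giving an aldehyde, and C8-C6 rises to a double bond. C4-C5 drops to a single bond, and so does C6-C3. The methylthio group stays on C6 throughout. The reacting atoms form a ring of six atoms at the transition state, in a chair shape.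

How high does this saddle point lie, and how does the answer depend on the kind of energy and on the starting point of the count? A convention is needed: what follows is electronic energy at ωB97M-V/def2-TZVP on geometries from B3LYP-D3(BJ)/def2-SVP in the gas phase wherever nothing else is named, with each barrier counted from the reactant at its lowest located minimum. In this convention the chair saddle point has a barrier in electronic energy above the reactant at its lowest located minimum at ωB97M-V/def2-TZVP//B3LYP-D3(BJ)/def2-SVP in the gas phase that comes to 31.7 kcal/mol.

Now the kind of energy is varied, one step at a time. With the vibrational ground level included, going from electronic energy to electronic energy with zero-point energy at B3LYP-D3(BJ)/def2-SVP in the gas phase lowers the barrier, counted from the reactant at its lowest located minimum, by 1.2 kcal/mol. The next step is thermal: going from electronic energy to enthalpy at B3LYP-D3(BJ)/def2-SVP in the gas phase lowers the barrier, counted from the reactant at its lowest located minimum, by 1.8 kcal/mol. For the harmonic free energy the calculation finds that going from electronic energy to free energy (harmonic, 1 atm) at B3LYP-D3(BJ)/def2-SVP in the gas phase moves the barrier, counted from the reactant at its lowest located minimum, by 0.1 kcal/mol, which counts as about the same. The computed value of this kind is a barrier in free energy (harmonic, 1 atm) above the reactant at its lowest located minimum at ωB97M-V/def2-TZVP//B3LYP-D3(BJ)/def2-SVP in the gas phase that comes to 31.8 kcal/mol. With the other standard state the saddle point shows a barrier in free energy (harmonic, 1 M) above the reactant at its lowest located minimum at ωB97M-V/def2-TZVP//B3LYP-D3(BJ)/def2-SVP in the gas phase that comes to 31.8 kcal/mol.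

Next, from where is the barrier counted? There is one molecule here, and the path that leads back from the saddle point ends in a minimum of its own. The optimised structures yield a barrier in electronic energy above the minimum at the reactant end of the path at ωB97M-V/def2-TZVP//B3LYP-D3(BJ)/def2-SVP in the gas phase that comes to 31.2 kcal/mol.

What remains is the treatment of soft vibrations. In the scheme after Grimme the entropy of each vibration is interpolated between that of a harmonic oscillator and that of a free rotor, leaning toward the rotor as the vibration gets softer, while zero-point energy and enthalpy stay harmonic. Treated this way, the step has a barrier in free energy (low modes after Grimme, 1 atm) above the reactant at its lowest located minimum at ωB97M-V/def2-TZVP//B3LYP-D3(BJ)/def2-SVP in the gas phase that comes to 31.3 kcal/mol.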